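`O=[C:1](O)[C:3](=[C:4](O)O)[NH2:8]>>O=[C:1](O)[C:4](O)(O)[C-:3]=[NH2+:8]` and `C#C[C@H]1[NH:11][C@H:5]1C#N>>C#C[C@H]1[NH2+:11][C-:5]1C#N` are the first reaction and the second reaction of this comparison.

The first reaction starts from `O=[C:1](O)[C:3](=[C:4](O)O)[NH2:8]`, an open chain of three carbon atoms. Its central carbon, C3, holds the amino group with N8, the carboxylic acid group with carbon C1, and a double bond to C4. C4 in turn carries two hydroxyl groups. The carbon-carbon double bond thus has an amino and a carboxyl group at one end and two hydroxyl groups at the other. Five hydrogen atoms are present, two on nitrogen and three on oxygen, and carbon holds none of them. The carboxyl group changes its place. C4-C1 forms and C1-C3 breaks, which moves the acid group from the central carbon to its neighbour. C4-C3 drops to a single bond, and C3-N8 rises to a double bond. Each of the five hydrogen atoms stays on the atom that held it at the start. Three of the four named atoms form a ring at the saddle point, and one bond that changes lies outside it. The product, `O=[C:1](O)[C:4](O)(O)[C-:3]=[NH2+:8]`, has C4 with four single bonds: to two hydroxyl groups, to C1 and to C3. C3 keeps two neighbours, C4 and N8, and is drawn with a negative formal charge, while N8, still holding its two hydrogen atoms, is drawn with a positive one. New at the end are a saturated carbon with two hydroxyl groups and a carboxyl group, a carbon-nitrogen double bond, and a pair of opposite formal charges on neighbouring atoms; gone is the carbon-carbon double bond. Each barrier is counted from the minimum at the reactant end of the path; all stand at ωB97M-V/def2-TZVP on geometries from B3LYP-D3(BJ)/def2-SVP in the gas phase. Temperature 298.15 K; zero-point and thermal terms from a frequency calculation at B3LYP-D3(BJ)/def2-SVP. The barrier of the first reaction, kind by kind, in kcal/mol: 63.5 (electronic energy), 61.4 (with zero-point energy), 61.3 (enthalpy), 61.9 (free energy, harmonic, 1 atm), 61.7 (free energy, low modes after Grimme, 1 M).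

The second reaction starts from `C#C[C@H]1[NH:11][C@H:5]1C#N`. The molecule is an aziridine, a ring of three atoms made of one nitrogen and two carbons. One ring carbon bears an ethynyl group and a hydrogen atom. The other ring carbon, C5, bears a cyano group and the hydrogen H5. The ring nitrogen, N11, bears one hydrogen atom of its own. Four bonds to hydrogen can be counted: one at the end of the alkyne, one on each ring carbon, one on nitrogen. Oxygen is absent. H5 crosses from C5 to the ring atom next to it: C5-H5 breaks and N11-H5 forms. In `C#C[C@H]1[NH2+:11][C-:5]1C#N` every bond between heavy atoms is drawn as in the reactant; the ring, the ethynyl group and the cyano group stand where they stood. N11 now holds two hydrogen atoms and a positive formal charge, and C5, left with its cyano group and its two ring bonds, holds a negative one. C5 is drawn with a stereo mark in the reactant and with none in the product, whereas the carbon with the ethynyl group keeps its mark. From electronic energy to free energy, the second reaction's barrier in kcal/mol reads 64.1 (electronic energy), 60.5 (zero-point energy added), 60.6 (enthalpy), 60.4 (free energy, harmonic, 1 atm), 60.4 (free energy, low modes after Grimme, 1 M). Moving the standard state from 1 atm to 1 M leaves both free-energy barriers as they are: in each reaction one species goes in and one saddle point comes out. Apart from the standard state, the last step moves the first reaction's barrier by -0.2 and the second's by 0.0 kcal/mol: the low modes' treatment after Grimme.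

Set side by side, in the second reaction a hydrogen is among the atoms whose bonds form or break, in the first reaction none is; both start from one molecule and end as one. The drawings show other likenesses. Each product is neutral overall and carries a negative carbon directly bonded to a positive nitrogen that holds two hydrogen atoms. Each migrating group travels between two atoms that are bonded to each other, from carbon to carbon in the first reaction and from carbon to nitrogen in the second reaction. The drawings show contrasts too. What travels is a carboxyl group, bound through carbon, in the first reaction and a single hydrogen atom in the second reaction. The first reaction rearranges its carbon skeleton and trades a carbon-carbon double bond for a carbon-nitrogen one, while the second reaction leaves skeleton and bond orders as drawn. The first reactant is an open chain with four oxygen atoms; the second is a ring compound with two triple bonds and two nitrogen atoms. All hydrogen atoms of the first reactant sit on nitrogen or oxygen; three of the four in the second reactant sit on carbon. Of the carboxyl shift and the hydrogen shift the calculation finds that the two barriers, within 1.0 kcal/mol of each other in electronic energy, lie 1.3 kcal/mol apart in free energy (low modes after Grimme, 1 M), the first reaction's the higher. For a carboxyl group that moves from carbon to carbon, the first reaction's zero-point step, -2.1 kcal/mol, lies between the first and the last tenth of the 665 reactions from one molecule with no hydrogen among the atoms whose bonds form or break, whose changing bonds close a ring of three: median -1.8, first and last tenth -2.6 and -1.0 kcal/mol. Where H5 passes from C5 to N11, -3.6 kcal/mol is the second reaction's zero-point step; the 624 reactions from one molecule, where a hydrogen goes from carbon to nitrogen, have a median of -3.9, with the first tenth at -4.9 and the last at -3.1 kcal/mol: it lies between the two tenths. In the two rearrangements, zero-point energy shifts the second reaction's barrier by -3.6 and the first reaction's by -2.1 kcal/mol; 1.5 kcal/mol lies between the two steps, and the lower one is the second reaction's. Above 2,500 cm-1 the first reaction has five modes in the reactant and five at the saddle point, the second four and three; in both the first count equals the number of bonds to hydrogen atoms. Taking the carboxyl shift and then the hydrogen shift, the modes above 2,500 cm-1 move the first reaction's barrier by +0.3 and the second's by -4.6 kcal/mol: the second reaction's part is the lower by 4.9 kcal/mol; all other modes together move the first's by -2.4 and the second's by +1.0 kcal/mol. As in 79 of 100 pairs of this kind, the reaction with a hydrogen among the atoms whose bonds form or break has the lower zero-point step. In the second reaction the bond to hydrogen that is being broken has lost its stiff stretch at the saddle point: that motion has become the way over the barrier; half a quantum of a stretch near 3,000 cm-1, some 4 kcal/mol, is no longer there to be paid.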